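A: Take the ring of five reacting atoms at the saddle point of `C[O:6][CH2:5][CH:2]=[N+:1]=[N-:4]>>C[O:6]/[N:4]=[N:1]\[CH:2]=[CH2:5]`: O6, C5, C2, N1 and N4.

B: Read the two ends of the step for me.

A: On the left, the methoxy oxygen O6 is bonded to the methylene carbon C5. C5 is bonded to C2, C2 to N1, and N1 to N4. N1 bears the positive formal charge and N4 the negative one. On the right, O6 is bonded to N4, and C2 and C5 form a vinyl group on N1. The product carries no formal charges.

B: Which bonds change?

A: O6-N4 forms and C5-O6 breaks, in the same step. C2-C5 rises to a double bond. C2-N1 drops to a single bond. N4-N1 is drawn double at both ends, and I leave it there.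

B: Where do the geometries come from?

A: The saddle point and the minima on both sides were optimised at B3LYP-D3(BJ)/def2-SVP in gas phase. Every other level here is a single point on those geometries.

B: Then the open questions are plain. What does each of the other levels do to the barrier? How high is the barrier at each level? What is the reaction energy at each?

A: One convention for all of it: what follows is electronic energy at B3LYP-D3(BJ)/def2-SVP in the gas phase wherever nothing else is named, with each barrier counted from the minimum at the reactant end of the path.

B: Begin with the dispersion term.

A: At B3LYP-D3(BJ)/def2-SVP, in electronic energy, the D3(BJ) dispersion term lowers the barrier, counted from the minimum at the reactant end of the path, by 1.5 kcal/mol.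

B: And the next level?

A: In electronic energy in the gas phase, the change from B3LYP-D3(BJ)/def2-SVP to M06-2X/def2-TZVP//B3LYP-D3(BJ)/def2-SVP raises the barrier, counted from the minimum at the reactant end of the path, by 10.7 kcal/mol.

B: And the last one?

A: In electronic energy in the gas phase, the change from B3LYP-D3(BJ)/def2-SVP to ωB97M-V/def2-TZVP//B3LYP-D3(BJ)/def2-SVP raises the barrier, counted from the minimum at the reactant end of the path, by 5.0 kcal/mol.

B: Those are the shifts. What are the barriers themselves, in the same order?

A: Keeping the structures of the saddle point and of the minima on both sides as B3LYP-D3(BJ)/def2-SVP gave them, the barrier in electronic energy above the minimum at the reactant end of the path in the gas phase is 58.6 kcal/mol at B3LYP-D3(BJ)/def2-SVP, 60.1 kcal/mol at B3LYP/def2-SVP, 69.3 kcal/mol at M06-2X/def2-TZVP and 63.6 kcal/mol at ωB97M-V/def2-TZVP.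

B: What of the two ends of the path at these levels?

A: For the geometry's own level, the calculation has a reaction energy in electronic energy between the minima at the two ends of the path at B3LYP-D3(BJ)/def2-SVP in the gas phase that comes to 23.3 kcal/mol. Next comes a reaction energy in electronic energy between the minima at the two ends of the path at B3LYP/def2-SVP//B3LYP-D3(BJ)/def2-SVP in the gas phase that comes to 23.6 kcal/mol. Then comes a reaction energy in electronic energy between the minima at the two ends of the path at M06-2X/def2-TZVP//B3LYP-D3(BJ)/def2-SVP in the gas phase that comes to 26.3 kcal/mol. Last comes a reaction energy in electronic energy between the minima at the two ends of the path at ωB97M-V/def2-TZVP//B3LYP-D3(BJ)/def2-SVP in the gas phase that comes to 23.1 kcal/mol.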